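Which bonds change when this pyrone and this alkyne react, and in what order?

Let us take it slowly and start at the reactant end of the path, with the reaction as drawn: `O=c1o[cH:5][cH:2][cH:9][c:4]1C(F)(F)F.c1coc([C:7]#[CH:8])c1>>O=C1O[C@H:5]2[CH:2]=[CH:9][C@:4]1(C(F)(F)F)[C:7](c1ccco1)=[CH:8]2`. As drawn, from left to right, this step is a Diels-Alder reaction of a 2-pyrone with an alkyne.

On the left stand two molecules. The pyrone is a six-membered ring holding one oxygen atom and a carbonyl group. C4 carries the trifluoromethyl group and is bonded to the carbonyl carbon, while C5 carries a hydrogen and is bonded to the ring oxygen. Between them run C9 and C2, with C9 attached to C4 and C2 attached to C5. The alkyne has a furan ring on C7 and a hydrogen on C8.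

Now read across the arrow. Two bonds form: C4-C7 and C5-C8. So C4 and C5 of the pyrone each take one end of the alkyne, C7 and C8. In the drawn product, C9-C2 rises to a double bond, while C4-C9 and C2-C5 each drop to a single bond. C7-C8 is drawn triple on the left and double on the right.

Two conventions are needed for the numbers. Here barriers are counted from the complex of the two partners; unless something else is named they are given in electronic energy, in the gas phase, at B3LYP-D3(BJ)/def2-SVP. Also, by bond order is meant the Wiberg bond order in the IAO basis, by charge the IAO charge.

Now look at the pairs of atoms that have to join, C4 with C7 and C5 with C8: 1% into the stretch of the path in which the bonds change, the electronic energy at B3LYP-D3(BJ)/def2-SVP in the gas phase stands at 10.1 kcal/mol above the complex of the two partners; C4-C7 is 3.26 Å long (bond order 0.02), C5-C8 is 2.39 Å long (0.09).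

Where does the transition state lie? The transition state lies at 19% of the stretch of the path in which the bonds change. For that saddle point the calculation gives a barrier of 20.5 kcal/mol in electronic energy above the complex of the two partners at B3LYP-D3(BJ)/def2-SVP in the gas phase. Next to it stands a barrier of 28.4 kcal/mol in electronic energy above the complex of the two partners at ωB97M-V/def2-TZVP//B3LYP-D3(BJ)/def2-SVP in the gas phase.

How far have the two forming bonds come at the transition state? The two forming bonds have made 31% of their change in bond order at the transition state, on average: by that measure (under 40% early, over 60% late) it is early; where it lies on the way, in per cent of the stretch, is another measure. Which of the two new bonds has come further there? C5-C8 is further along than C4-C7 at the transition state.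

Do C4-C7 and C5-C8 change together or one after the other? Along the path C4-C7 lags behind C5-C8. In numbers, C5-C8 reaches half of its change at 18% of the stretch of the path in which the bonds change, and C4-C7 reaches half of its change at 73% of that stretch. The path runs in two stages through a single transition state, with no minimum between them.

Now keep your eye on C4 and C7: 74% into the stretch of the path in which the bonds change, the electronic energy at B3LYP-D3(BJ)/def2-SVP in the gas phase stands at 9.7 kcal/mol above the complex of the two partners; C4-C7 is 2.21 Å long (bond order 0.49), C5-C8 is 1.55 Å long (0.93). At 74% of that stretch the path is not yet at its end: the energy there lies 37.6 kcal/mol above the minimum at the product end of the path. The step has a reaction energy in electronic energy between the minima at the two ends of the path at B3LYP-D3(BJ)/def2-SVP in the gas phase that comes to -27.9 kcal/mol.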